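How does this bridged ring lose its two nitrogen atoms, and how high is the climb?

Start from the drawing: `CC(C)(C)C(=O)[C@@H]1C[C@@H:8]2[CH:9]=[CH:3][C@H:1]1[N:7]=[N:6]2>>CC(C)(C)C(=O)[C@@H]1C[CH:8]=[CH:9][CH:3]=[CH:1]1.[N:6]#[N:7]`. C1 carries N7 and is bonded to the ring carbon that bears the ketone with its tert-butyl group. On the other side, C8 carries N6 and is bonded to a methylene carbon. C9 and C3 lie between them, joined by a double bond, with C9 on C8 and C3 on C1. The carbon ring has six members. N6 and N7, joined by a double bond, bridge C1 and C8.

As drawn, from left to right, this step is a retro-Diels-Alder loss of dinitrogen from the bicyclic adduct of an azine and an alkene.

The drawing tells you that C8-N6 and N7-C1 break in this step. C8-C9 and C1-C3 rise to double bonds, C3-C9 drops to a single bond, and N6 and N7 leave as dinitrogen.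

From these structures one would expect the two carbon-nitrogen bonds to break in a single event with no intermediate. The forecaster reasoned that the double bond between C9 and C3 would make a concerted route allowed and favoured over a diradical one. It thought that the stable leaving dinitrogen would push the barrier down to a low value. The forecaster argued that the large release of energy would place the transition state early. The forecaster assumed that the carbonyl group next to C1 would pull electron density from C1 and weaken the bond to N7. N7-C1 should therefore lengthen slightly ahead of C8-N6.

Now for the calculation. Energies are given in electronic energy at B3LYP-D3(BJ)/def2-SVP in the gas phase, unless something else is named, and a barrier is counted from the minimum at the reactant end of the path. Bond orders are Wiberg bond orders in the IAO basis.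

Where does the transition state lie? The transition state comes at 25% of the stretch of the path in which the bonds change. Take the two bonds that break, C8-N6 and N7-C1: at 25% of the stretch of the path in which the bonds change the electronic energy at B3LYP-D3(BJ)/def2-SVP in the gas phase is 6.5 kcal/mol above the minimum at the reactant end of the path, with C8-N6 at 1.80 Å (bond order 0.61), N7-C1 at 1.84 Å (0.58). The blind forecast that the transition state would be early holds: the two breaking bonds have made 36% of their change in bond order at the transition state, on average: by that measure (under 40% early, over 60% late) it is early; where it lies on the way, in per cent of the stretch, is another measure.

How high is the climb? The calculation finds a 10.1 kcal/mol barrier in electronic energy above the minimum at the reactant end of the path at ωB97M-V/def2-TZVP//B3LYP-D3(BJ)/def2-SVP in the gas phase. Along the path itself stands a 6.5 kcal/mol barrier in electronic energy above the minimum at the reactant end of the path at B3LYP-D3(BJ)/def2-SVP in the gas phase. The blind forecast of 18.0 kcal/mol for the barrier in electronic energy above the minimum at the reactant end of the path at B3LYP-D3(BJ)/def2-SVP in the gas phase lies 11.5 kcal/mol over the calculated value.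

Do C8-N6 and N7-C1 change together or one after the other? The blind forecast that N7-C1 would change before C8-N6 along the path does not hold: along the path N7-C1 and C8-N6 change together. In numbers, C8-N6 reaches half of its change at 35% of the stretch of the path in which the bonds change, and N7-C1 reaches half of its change at 34% of that stretch.

How many stages does the path have? The blind forecast that the path would run in one stage holds: the path runs in one stage.

Return to C8-N6 and N7-C1: at 100% of the stretch of the path in which the bonds change the electronic energy at B3LYP-D3(BJ)/def2-SVP in the gas phase is 25.0 kcal/mol below the minimum at the reactant end of the path, with C8-N6 at 2.55 Å (bond order 0.05), N7-C1 at 2.52 Å (0.05). At 100% of that stretch the path is not yet at its end: the energy there lies 10.3 kcal/mol above the minimum at the product end of the path. The whole step comes with a reaction energy of -35.3 kcal/mol in electronic energy between the minima at the two ends of the path at B3LYP-D3(BJ)/def2-SVP in the gas phase.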